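`O=[S:9]1(=O)[CH2:3][CH:7]=[CH:6][C@H:1]1c1ccc(Br)cc1>>O=[S:9]=O.Brc1ccc(/[CH:1]=[CH:6]/[CH:7]=[CH2:3])cc1`

`O=[S:9]1(=O)[CH2:3][CH:7]=[CH:6][C@@H:1]1c1ncco1>>O=[S:9]=O.c1coc(/[CH:1]=[CH:6]/[CH:7]=[CH2:3])n1`

The two reactions shown share their class: either one, taken from left to right as drawn, is a cheletropic loss of sulfur dioxide from a 3-sulfolene to a diene.

Same in both members: the left-hand side is one molecule, a five-membered ring with a sulfonyl group in it, and the right-hand side is two molecules, sulfur dioxide and an open-chain diene. Ring atoms, going round: S9, C3, C7, C6, C1. On the left, S9 is bonded to C3 and to C1, and C7-C6 is the double bond of the ring. Going to the right-hand side, C3-S9 breaks and C1-S9 breaks, leaving S9 with its two oxygens as sulfur dioxide. No new bond joins atoms that were apart. C3-C7 rises to a double bond, C6-C1 rises to a double bond, and C7-C6 drops to a single bond. The diene chain reads C1, C6, C7, C3, with C3 as a methylene end.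

The one change between the members is the group on C1: a 4-bromophenyl ring in the 4-bromophenyl member, an oxazol-2-yl ring in the oxazol-2-yl member. It sits directly on an atom whose bonds change. On the left, that atom C1 is bonded to S9. On the right, C1 is the diene end opposite C3.

Which member has the lower, that is the more negative, reaction energy is said only for differences above 1.0 kcal/mol; in the solvent model no structure is relaxed again: reactants and products stand as optimised in the gas phase; one definition serves both members: right-hand side less left-hand side, taken between the separate, relaxed molecules of the two sides; the four reaction energies are electronic energies, computed at B3LYP-D3(BJ)/def2-SVP.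

In the gas phase, 3.4 kcal/mol is computed as the reaction energy of the 4-bromophenyl member, 0.4 kcal/mol as that of the oxazol-2-yl member; the difference comes to 3.0 kcal/mol, and the lower value belongs to the oxazol-2-yl member.

In a conductor-like polarizable continuum model of toluene the reaction energy of the 4-bromophenyl member is 4.9 kcal/mol and that of the oxazol-2-yl member 1.8 kcal/mol: a difference of 3.1 kcal/mol, and the oxazol-2-yl member lies lower.

The difference, the oxazol-2-yl member's reaction energy less the 4-bromophenyl member's, is itself a reaction energy: that of a formal exchange, the oxazol-2-yl member's reaction run forwards and the 4-bromophenyl member's run backwards.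

The step from the gas phase to the conductor-like model of toluene changes the reaction energy of the 4-bromophenyl member by +1.5 kcal/mol and that of the oxazol-2-yl member by +1.4 kcal/mol: the difference goes from -3.0 kcal/mol to -3.1 kcal/mol, a change of 0.1 kcal/mol.

For 365 pairs from 285 reactions of the class, this change of medium shifts a reaction energy by 1.7 kcal/mol and the difference within a pair by 0.2 kcal/mol, median sizes; in eight pairs out of ten the difference changes by at most 0.5 kcal/mol; ranking is possible in the gas phase for 269 pairs: in the conductor-like model of toluene the ranking comes out the same in 262, opposite in none, too close to call in 7; this pair was itself counted.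

For a pair of the class that was not counted, carry the difference in the gas phase over unchanged; eight times out of ten the difference in the conductor-like model of toluene lies within 0.5 kcal/mol of that; the lower member stays the lower in 262 of 269 pairs that can be ranked; one reaction energy alone shifts by 1.7 kcal/mol in the median, at least double the 0.2 kcal/mol of a difference; the 0.5 kcal/mol reflects how the differences scatter, not how accurate the continuum model is.

This pair's own difference changes by 0.1 kcal/mol between the two settings, within the rule's 0.5 kcal/mol; in the gas phase as in the conductor-like model of toluene, the lower reaction energy belongs to the oxazol-2-yl member.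

How often such an estimate holds was counted on some computed cases of the class; for further cases it may hold less often.

With the geometries unchanged, a better level, ωB97M-V/def2-TZVP, gives gas-phase reaction energies of +13.6 kcal/mol for the 4-bromophenyl member and +10.9 kcal/mol for the oxazol-2-yl member.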